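On seeing `[CH2:5]=[NH+:7][CH2-:8].Fc1c(F)c(F)c([C:4]#[CH:3])c(F)c1F>>Fc1c(F)c(F)c([C:4]2=[CH:3][CH2:5][NH:7][CH2:8]2)c(F)c1F`, the forecaster thought of a three-atom dipole adding across a triple bond. As drawn, from left to right, this step is a 1,3-dipolar cycloaddition of an azomethine ylide to an alkyne. Partner A is `[CH2:5]=[NH+:7][CH2-:8]`, which bears C5, N7 and C8, and partner B is `[CH:3]#[C:4]c1c(F)c(F)c(F)c(F)c1F`, which bears C3 and C4.

In partner A the nitrogen N7 stands between the two carbon ends C5 and C8; the drawing gives N7 a positive charge and C8 a negative one. Neither carbon end bears a substituent, and N7 bears one hydrogen. In partner B the triple bond joins the terminal carbon C3, which carries a hydrogen, to C4, which carries the ring with its five fluorine atoms. Two bonds form, C5-C3 and C8-C4, and C5-N7 drops to a single bond. C3-C4 is drawn triple on the left and double on the right. The product ring holds five atoms: C3, C4, C5, N7 and C8. In the product, C3 and C4 carry the double bond, N7 bears a hydrogen and no charge, and the aryl ring stands on C4.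

The forecaster reasoned that a dipole with no substituents would hold a high-lying occupied orbital. The fluorinated ring on C4 was thought to lower the unoccupied orbital of the triple bond and to polarize it toward C3. That pairing of orbitals should give a strong interaction, and the forecaster inferred its barrier from that interaction. The forecaster assumed that the partners would already be aligned in their complex and would need little distortion from there. The two new bonds were thought to form unequally. The forecaster judged that symmetric partner A would add no bias, and that any difference should come from the alkyne. C3 should be the exposed and more electrophilic end, so C5-C3 should be the shorter of the two at the transition state. C8-C4 should stay longer because it would have to reach past the aryl group toward the carbon of smaller coefficient. The forecaster concluded that the transition state would be early, with both forming bonds still well beyond single-bond lengths.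

Along the path the bonds change in one stage, and the saddle point between the two ends has a single imaginary frequency of 220i cm-1. The reacting atoms at the transition state form a ring of five atoms. The optimised structure has C5-C3 at 2.46 Å at the transition state. The forecast of 2.25 Å for C5-C3 is 0.21 Å shorter than the calculated value. At the carbon that bears the aryl ring, the same structure has C8-C4 at 2.68 Å. The forecast of 2.55 Å for C8-C4 is 0.13 Å shorter than the calculated value and counts as a hit. The path ends with C5-C3 at 1.51 Å at the product end of the path and C8-C4 at 1.53 Å. How is the motion across the saddle point shared? Of the stretching of the two forming bonds in the imaginary mode, C5-C3 makes up 73%; of the stretching of the two forming bonds in the imaginary mode, C8-C4 makes up 27%.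

How far have the bonds come at that point? Charges are IAO charges and bond orders are Wiberg bond orders in the IAO basis, at B3LYP-D3(BJ)/def2-SVP. The two forming bonds show a C5-C3 bond order of 0.21 at the transition state and a C8-C4 bond order of 0.13. The bonds already present in the partners show a C5-N7 bond order of 1.35, a C3-C4 bond order of 2.62 and an N7-C8 bond order of 1.41. In terms of progress, C5-C3 has made 17% of its change in bond order, and C8-C4 has made 10% of its change in bond order. On average the two forming bonds stand at 14% of their change in bond order, and the same structure has a synchronicity of 0.76 at the transition state. The blind forecast that the transition state would be early holds: this is an early transition state.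

The frontier orbitals of the separate partners come next. Partner A has the HOMO of partner A at -4.3 eV at B3LYP-D3(BJ)/def2-SVP and the LUMO of partner A at 0.1 eV at B3LYP-D3(BJ)/def2-SVP. Partner B has the HOMO of partner B at -7.2 eV at B3LYP-D3(BJ)/def2-SVP and the LUMO of partner B at -1.8 eV at B3LYP-D3(BJ)/def2-SVP. Of the two pairings, the gap from the HOMO of partner B to the LUMO of partner A at B3LYP-D3(BJ)/def2-SVP, 7.3 eV, is larger than the gap from the HOMO of partner A to the LUMO of partner B at B3LYP-D3(BJ)/def2-SVP, 2.5 eV. What passes between the partners? Partner A has given up 0.18 e of charge at the transition state, and partner B has taken up 0.18 e of charge at the transition state. The atoms at the new bonds can be followed one partner at a time. The dipole carbons start with C5 with a charge of -0.36 e at the reactant end of the path and C8 with a charge of -0.35 e, and the saddle point has C5 with a charge of -0.30 e at the transition state and C8 with a charge of -0.30 e. The alkyne carbons start with C3 with a charge of -0.18 e at the reactant end of the path and C4 with a charge of -0.04 e, and the saddle point has C3 with a charge of -0.20 e at the transition state and C4 with a charge of -0.07 e.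

For the energies, energies are given in electronic energy at ωB97M-V/def2-TZVP//B3LYP-D3(BJ)/def2-SVP in the gas phase, unless something else is named, and a barrier is counted from the complex of the two partners. Reshaping the dipole costs 3.0 kcal/mol of electronic energy to distort partner A into its transition-state shape at B3LYP-D3(BJ)/def2-SVP in the gas phase. The alkyne requires 4.0 kcal/mol of electronic energy to distort partner B into its transition-state shape at B3LYP-D3(BJ)/def2-SVP in the gas phase. Against these stands an electronic interaction energy of -12.0 kcal/mol between the two distorted partners at the transition state at B3LYP-D3(BJ)/def2-SVP in the gas phase. The step as a whole carries a -84.6 kcal/mol reaction energy in electronic energy between the minima at the two ends of the path at ωB97M-V/def2-TZVP//B3LYP-D3(BJ)/def2-SVP in the gas phase. Finally comes a barrier in electronic energy above the complex of the two partners at ωB97M-V/def2-TZVP//B3LYP-D3(BJ)/def2-SVP in the gas phase that comes to 2.3 kcal/mol. The blind forecast of 7.0 kcal/mol for the barrier in electronic energy above the complex of the two partners at ωB97M-V/def2-TZVP//B3LYP-D3(BJ)/def2-SVP in the gas phase lies 4.7 kcal/mol over the calculated value.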